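The forecaster saw the structures, the bonds that change, the level, the medium and the question, and it saw no number of the calculation. The reaction as drawn is `CC(=O)[CH:3]=[N+:2]=[N-:4].CCC[C:5](C)=[CH2:7]>>CCC[C@@:5]1(C)[C@H:3](C(C)=O)[N:2]=[N:4][CH2:7]1`. As drawn, from left to right, this step is a 1,3-dipolar cycloaddition of a diazo compound to an alkene. Partner A is `CC(=O)[CH:3]=[N+:2]=[N-:4]`, which bears N2, C3 and N4, and partner B is `[CH2:7]=[C:5](C)CCC`, which bears C5 and C7.

Reading the drawing: C3 carries one hydrogen and the acetyl group, and it is bonded to N2, which is bonded to N4 at the end of the chain. C5 carries a methyl group and a propyl group and is double-bonded to C7, a methylene end. Two bonds form, C3-C5 and N4-C7. C3-N2 drops to a single bond, and so does C5-C7. The product is a five-membered ring running C3, N2, N4, C7, C5, with N2 and N4 joined by a double bond. The transition state in question is s-trans: the oxygen of the carbonyl group on C3 lies on the side of its bond to C3 away from the double bond C3-N2.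

The forecaster reasoned that the acetyl group would pull electron density from partner A and lower its frontier orbitals. It reasoned that the two alkyl groups on C5 would make partner B an electron donor. The main contact should then be the filled orbital of partner B with the empty orbital of partner A. The forecaster guessed a value for the barrier from that pairing of orbitals. The forecaster expected C3-C5 and N4-C7 to differ at the transition state, with C3-C5 the shorter of the two. It reasoned that a larger orbital amplitude at C3 would put bond formation there further along, and that N4 would still be approaching C7 only weakly. The forecaster judged the transition state to be central because both forming bonds should still be beyond normal single-bond lengths while both fragments should already be bent.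

Now to the calculation, energies first. Unless something else is named, barriers are counted from the separated molecules and given in electronic energy, in the gas phase, at PBE0-D3(BJ)/def2-TZVP//B3LYP-D3(BJ)/def2-SVP. Start with what it costs to bring the two partners to the top of the climb. The 26.2 kcal/mol of electronic energy to distort partner A, the 11.1 kcal/mol of electronic energy to distort partner B and the electronic interaction energy of -20.0 kcal/mol between them add up to the barrier of 17.3 kcal/mol in electronic energy above the separated molecules at B3LYP-D3(BJ)/def2-SVP in the gas phase. The final figure is a barrier that comes to 19.4 kcal/mol in electronic energy above the separated molecules at PBE0-D3(BJ)/def2-TZVP//B3LYP-D3(BJ)/def2-SVP in the gas phase. The blind forecast of 18.0 kcal/mol for the barrier in electronic energy above the separated molecules at PBE0-D3(BJ)/def2-TZVP//B3LYP-D3(BJ)/def2-SVP in the gas phase was 1.4 kcal/mol too low, which counts as a hit. The step as a whole comes with a reaction energy of -27.9 kcal/mol in electronic energy between the separate, relaxed molecules of the two sides at PBE0-D3(BJ)/def2-TZVP//B3LYP-D3(BJ)/def2-SVP in the gas phase.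

Next, the two forming bonds. The new carbon-carbon bond reaches a C3-C5 distance of 1.55 Å at the product end of the path, and the optimised structure has a C3-C5 distance of 2.28 Å at the transition state. The forecast of 2.28 Å for C3-C5 was exactly right, which counts as a hit. The new carbon-nitrogen bond reaches an N4-C7 distance of 1.48 Å at the product end of the path, and the structure at the top of the climb has an N4-C7 distance of 2.13 Å at the transition state. The forecast of 2.50 Å for N4-C7 was 0.37 Å too long. The forecast that C3-C5 would be the shorter of the two at the transition state does not hold.

How far have the bonds come? By bond order is meant the Wiberg bond order in the IAO basis, by charge the IAO charge, at B3LYP-D3(BJ)/def2-SVP. The path has a single stage. The forming pair shows a C3-C5 bond order of 0.34 at the transition state and an N4-C7 bond order of 0.39. Inside the partners, the structure has a C3-N2 bond order of 1.21, a C5-C7 bond order of 1.49 and an N2-N4 bond order of 2.25. Measured as change, C3-C5 has made 36% of its change in bond order, and N4-C7 has made 40% of its change in bond order. The two forming bonds have made 38% of their change in bond order on average. At the transition state, N4-C7 and C3-C5 are about equally far along. The blind forecast that the transition state would be central does not hold: this is an early transition state.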